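In `C[C:7](=[CH2:4])[CH-:1][N+:8](C1CCC1)=[CH2:3]>>C[C:7]1=[CH:1][N:8](C2CCC2)[CH2:3][CH2:4]1` the nitrogen N8 carries a cyclobutyl group and a positive formal charge, and it is bonded to C1 and C3. C1 bears one hydrogen and a negative formal charge, and its other neighbour is C7. C7 bears a methyl group and is double-bonded to C4, a methylene end. C3, the other methylene end, is double-bonded to N8. The reactant is an open chain running C3, N8, C1, C7, C4, neutral overall. The one bond that forms is C3-C4, which joins the two methylene ends. In the same step N8-C3 drops to a single bond, C7-C4 drops to a single bond, and C1-C7 rises to a double bond. The product is a neutral molecule that holds a new five-membered ring, with nitrogen as the one ring atom other than carbon. In it, N8 and C1 bear no formal charge, and C3 and C4 are ring methylene groups bonded to each other.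

The numbers of 49 reactions of our own computing, each, as drawn, a 1,5-electrocyclisation of a C-vinyl azomethine ylide, stand together on a card (a summary in numbers, counted over reactions of one class) of this reaction's class; they all start from an N-methyl azomethine ylide with a CH2 end and a 1-substituted vinyl group on its other carbon, or an azomethine ylide with a CH2 end and a prop-1-en-2-yl group on its other carbon and a carbon group on nitrogen. Measured from the minimum at the reactant end of the path, every barrier here is an electronic energy at ωB97M-V/def2-TZVP//B3LYP-D3(BJ)/def2-SVP in the gas phase. The card's barriers: median 8.8 kcal/mol; eight in ten from 7.5 kcal/mol to 10.5 kcal/mol. The card checks itself: one member is left out and estimated by the median of the rest, and so each in turn; the mean miss is 1.0 kcal/mol, and for 88% of the members the estimate comes within two kcal/mol. The other members' median gives this reaction 8.8 kcal/mol. The barrier that the calculation finds for this reaction is 9.1 kcal/mol. This reaction's barrier falls inside the span of eight of ten of the card's barriers. The estimate missed by 0.3 kcal/mol, too low; that is smaller than the card's mean error of 1.0 kcal/mol. At the saddle point, in eight of ten of the card's reactions C3-C4 measures between 2.43 Å and 2.54 Å; the card's estimate is 2.50 Å, the calculated length 2.48 Å.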